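Question: for the hydrogen shift `N#C[C@H:9]1CN=C[NH:8]1>>N#C[C-:9]1CN=C[NH2+:8]1`, how far does the computed barrier differ from one level of theory to another when the geometries stay the same?

Answer. Start from the structures as drawn. The reactant `N#C[C@H:9]1CN=C[NH:8]1` is a five-membered ring that holds two nitrogen atoms and three carbon atoms. C9 is a ring carbon that carries the hydrogen H9 and a cyano group. Its ring neighbours are a methylene carbon on one side and N8 on the other. N8 already bears one hydrogen of its own and is also bonded to the ring carbon that is doubly bonded to the second nitrogen. The atom that gives up H9 and the atom that takes it are therefore directly bonded to each other.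

In the product `N#C[C-:9]1CN=C[NH2+:8]1`, the former H9 sits on N8. C9-H9 breaks and N8-H9 forms, and no other bond of the drawing changes. N8 then carries two hydrogens and a formal positive charge, while C9 keeps the cyano group and carries a formal negative charge. A neutral molecule thus turns into one with two opposite formal charges on adjacent ring atoms.

The saddle point and the minima on both sides of it were optimised at B3LYP-D3(BJ)/def2-SVP, and each further level is a single point on those geometries. Two things are open. What does going to each of the other levels do to the barrier? How high is the barrier at each of them?

One convention comes before any energy: unless something else is named, an energy here is an electronic energy at B3LYP-D3(BJ)/def2-SVP in the gas phase, and a barrier is counted from the minimum at the reactant end of the path.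

The shifts are taken with the level of the same basis set at the head of the list, then the two levels with the other basis set. For the transfer of H9 from C9 to N8, going from B3LYP-D3(BJ)/def2-SVP to B3LYP/def2-SVP//B3LYP-D3(BJ)/def2-SVP, in electronic energy in the gas phase, moves the barrier, counted from the minimum at the reactant end of the path, by 0.1 kcal/mol, which counts as about the same. Next, going from B3LYP-D3(BJ)/def2-SVP to M06-2X/def2-TZVP//B3LYP-D3(BJ)/def2-SVP, in electronic energy in the gas phase, raises the barrier, counted from the minimum at the reactant end of the path, by 1.4 kcal/mol. Finally, going from B3LYP-D3(BJ)/def2-SVP to ωB97M-V/def2-TZVP//B3LYP-D3(BJ)/def2-SVP, in electronic energy in the gas phase, raises the barrier, counted from the minimum at the reactant end of the path, by 1.4 kcal/mol.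

Now the barriers themselves, in the same order of levels: on the geometries optimised at B3LYP-D3(BJ)/def2-SVP, the saddle point's and those of the minima on both sides, the barrier in electronic energy above the minimum at the reactant end of the path in the gas phase comes to 75.7 kcal/mol at B3LYP-D3(BJ)/def2-SVP, 75.8 kcal/mol at B3LYP/def2-SVP, 77.1 kcal/mol at M06-2X/def2-TZVP and 77.1 kcal/mol at ωB97M-V/def2-TZVP.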